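Look at this aryl radical: how high is the barrier to its ring closure? Here is the reaction as drawn, so read it slowly: `c12c(cccc2)ccc(/C=C\c2c(C(=O)O)c(OC[CH:1]=[CH2:4])[c:6]c(c2)Cl)c1>>O=C(c1c2OC[C@@H:1]([CH2:4])[c:6]2c(cc1/C=C\c1cc2c(cc1)cccc2)Cl)O`. The drawing shows an attack of an aryl radical on an allyl group that closes a five-membered ring.

What sits around the reacting atoms? C6 is the radical carbon of the benzene ring. One neighbour of C6 carries the chlorine. The other neighbour carries the oxygen of the allyl ether, and that oxygen is tied through a methylene group to C1, the inner alkene carbon. C4 is the terminal alkene carbon. Elsewhere on the ring stand a carboxylic acid group and a vinyl group bearing a naphthyl ring.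

Which bonds change? C1-C6 forms, and C4-C1 falls to a single bond. No pair of atoms bonded in the reactant comes apart in the product. In the product the unpaired electron stands on C4, as a methylene end.

What are the lengths on either side of the step? The optimised reactant has C4-C1 of length 1.32 Å in the path's first minimum. The optimised product has a C1-C6 distance of 1.52 Å at the product end and C4-C1 measuring 1.48 Å at the path's end.

And the transition state, how far apart are the two carbons there? The calculation shows a C1-C6 length of 2.35 Å in the transition state and C4-C1 measuring 1.34 Å in the transition state.

Now for the energies: numbers mean gas-phase free energy (low modes after Grimme, 298 K, 1 atm), counted from the minimum on the reactant side. Behind structures and energies stands a neural network potential named OrbMol v2. How high is the wall, then? This closure faces a barrier of 2.5 kcal/mol. And where does the step finish? The computed step comes with a -35.0 kcal/mol reaction energy, between the path's two minima. One starting conformer lies behind the barrier. The potential imitates ωB97M-V with def2-TZVPD.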